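`C[Se:1]c1ncco1.C[C:7](=[O:5])[O:8][OH:6]`

Notes on one saddle point, for later. Selenium Se1 carries a methyl group and the five-membered ring with nitrogen and oxygen, bonded at the ring carbon between those two heteroatoms. In the peracid, O6 carries H6 and is joined to O8; O8 sits on C7, which also holds a methyl group and the carbonyl oxygen O5. The reaction as drawn: `C[Se:1]c1ncco1.C[C:7](=[O:5])[O:8][OH:6]>>C[Se@:1](c1ncco1)=[O:6].C[C:7]([OH:5])=[O:8]`.

The step drawn here, read from left to right, is an oxidation of a selenide to the selenoxide by a peracid.

Reading the two sides against each other: Se1-O6 forms and H6-O5 forms, while O6-H6 and O6-O8 break. So O6 moves from the peracid onto selenium, and H6 moves over to O5. At C7 the drawing swaps its double bond: C7-O5 drops to a single bond and O8-C7 rises to a double bond.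

How high is the saddle point? And how does that figure move with the kind of energy, the level and the medium? This one saddle point carries several correct barriers. The convention comes first: unless something else is named, an energy here is an electronic energy at ωB97M-V/def2-TZVP on geometries from B3LYP-D3(BJ)/def2-SVP in the gas phase, and a barrier is counted from the complex of the two partners. On that footing the calculation gives a 24.7 kcal/mol barrier in electronic energy above the complex of the two partners at ωB97M-V/def2-TZVP//B3LYP-D3(BJ)/def2-SVP in the gas phase.

Now the kinds of energy, one at a time. Zero-point energy comes in first, giving a 23.3 kcal/mol barrier in electronic energy with zero-point energy above the complex of the two partners at ωB97M-V/def2-TZVP//B3LYP-D3(BJ)/def2-SVP in the gas phase. Enthalpy is next, with a 23.0 kcal/mol barrier in enthalpy above the complex of the two partners at ωB97M-V/def2-TZVP//B3LYP-D3(BJ)/def2-SVP in the gas phase. Free energy comes after that, with a 22.9 kcal/mol barrier in free energy (harmonic, 1 atm) above the complex of the two partners at ωB97M-V/def2-TZVP//B3LYP-D3(BJ)/def2-SVP in the gas phase. Changing the standard state gives a 22.9 kcal/mol barrier in free energy (harmonic, 1 M) above the complex of the two partners at ωB97M-V/def2-TZVP//B3LYP-D3(BJ)/def2-SVP in the gas phase. The treatment of low modes after Grimme gives each vibration an entropy between that of a harmonic oscillator and that of a free rotor, the closer to the rotor the softer the vibration, while zero-point energy and enthalpy stay harmonic. With those low modes the saddle point has a 23.2 kcal/mol barrier in free energy (low modes after Grimme, 1 atm) above the complex of the two partners at ωB97M-V/def2-TZVP//B3LYP-D3(BJ)/def2-SVP in the gas phase. The change of standard state then gives a 23.2 kcal/mol barrier in free energy (low modes after Grimme, 1 M) above the complex of the two partners at ωB97M-V/def2-TZVP//B3LYP-D3(BJ)/def2-SVP in the gas phase.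

Now the same geometries under other levels. What does each level make of the barrier? On the geometries optimised at B3LYP-D3(BJ)/def2-SVP, the saddle point's and those of the minima on both sides, the barrier in electronic energy above the complex of the two partners in the gas phase comes to 16.5 kcal/mol at B3LYP-D3(BJ)/def2-SVP, 15.2 kcal/mol at B3LYP-D3(BJ)/6-31G(d), 12.5 kcal/mol at B3LYP-D3(BJ)/def2-TZVP, 27.2 kcal/mol at M06-2X/def2-TZVP and 24.7 kcal/mol at ωB97M-V/def2-TZVP. Against the geometry's own level, going from B3LYP-D3(BJ)/def2-SVP to B3LYP-D3(BJ)/6-31G(d)//B3LYP-D3(BJ)/def2-SVP, in electronic energy in the gas phase, lowers the barrier, counted from the complex of the two partners, by 1.3 kcal/mol. On the same reckoning, going from B3LYP-D3(BJ)/def2-SVP to B3LYP-D3(BJ)/def2-TZVP//B3LYP-D3(BJ)/def2-SVP, in electronic energy in the gas phase, lowers the barrier, counted from the complex of the two partners, by 4.0 kcal/mol. Last in this comparison, going from B3LYP-D3(BJ)/def2-SVP to M06-2X/def2-TZVP//B3LYP-D3(BJ)/def2-SVP, in electronic energy in the gas phase, raises the barrier, counted from the complex of the two partners, by 10.7 kcal/mol.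

Does a surrounding continuum move the barrier? Two models for each of two solvents answer that. Going from the gas phase to a conductor-like polarizable continuum model of acetonitrile at B3LYP-D3(BJ)/def2-SVP, in electronic energy, lowers the barrier, counted from the complex of the two partners, by 4.1 kcal/mol. Going from the gas phase to the SMD (solvation model based on density) continuum model of acetonitrile at B3LYP-D3(BJ)/def2-SVP, in electronic energy, lowers the barrier, counted from the complex of the two partners, by 3.3 kcal/mol. Going from the gas phase to a conductor-like polarizable continuum model of toluene at B3LYP-D3(BJ)/def2-SVP, in electronic energy, lowers the barrier, counted from the complex of the two partners, by 2.2 kcal/mol. Going from the gas phase to the SMD (solvation model based on density) continuum model of toluene at B3LYP-D3(BJ)/def2-SVP, in electronic energy, lowers the barrier, counted from the complex of the two partners, by 1.8 kcal/mol.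

Where does the step lead? The path has a reaction energy of -30.6 kcal/mol in electronic energy between the minima at the two ends of the path at B3LYP-D3(BJ)/def2-SVP in the gas phase. The path shows a reaction energy of -33.8 kcal/mol in electronic energy between the minima at the two ends of the path at ωB97M-V/def2-TZVP//B3LYP-D3(BJ)/def2-SVP in the gas phase.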